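In `C[C:1](=O)[CH2:7][CH:9]=[O:6]>>C[C:1](=O)[O:6][CH:9]=[CH2:7]` the bond to make is C1-O6 and the bond to break is C1-C7. The bonds that change in this step: a carbon-oxygen bond forms, a carbon-carbon bond breaks, a carbon-carbon single bond becomes a double bond and a carbon-oxygen double bond becomes a single bond; the members of its class, steps that start from one molecule, drawn from two public data sets and recomputed here, share this pattern. Membership goes by the changing bonds and by which of them share an atom, not by what else the molecule bears; the largest member has 10 non-hydrogen atoms. The starting molecule carries a ketone and an aldehyde on either side of one methylene group. C1 is the ketone carbon: it bears a methyl group and its own carbonyl oxygen, and its third neighbour is the methylene carbon C7. C7 bears two hydrogens and is joined to C9, the aldehyde carbon. C9 bears one hydrogen and a double bond to O6, the aldehyde oxygen. The reacting atoms run in a chain, C1, C7, C9, O6, and the two ends of that chain, C1 and O6, share no bond in the reactant. At the saddle point these four atoms form a ring of four atoms. The product is vinyl acetate, an ester. Its new link is C1-O6, which puts the acetyl group on O6, and O6 now bears two carbons, C1 and C9. Its other new feature is the vinyl group: C7 is a methylene end with a double bond to C9, and C9 bears one hydrogen and the ester oxygen. The two barriers are taken from the minimum at the reactant end of the path; one level serves throughout, B3LYP-D3(BJ)/def2-SVP in the gas phase, for geometries and harmonic frequencies too; in this class one molecule passes through the saddle point. Zero-point energy is what a molecule's vibrations keep at absolute zero; a barrier takes in its change from starting point to saddle point. The electronic barrier of this step, 53.5 kcal/mol, becomes 52.1 kcal/mol with zero-point energy: the correction amounts to -1.4 kcal/mol. Four in five of 244 counted steps of the class show a correction from -3.3 kcal/mol to -1.3 kcal/mol, median -2.4 kcal/mol; this step's correction lies inside that range. For a further step of the class: its electronic barrier less 2.4 kcal/mol, margin 1.1 kcal/mol: enough in at least four of five counted steps. Here: 51.1 kcal/mol with the median correction, 52.1 kcal/mol by the calculation: 1.0 kcal/mol apart, inside the margin.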